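Start at the reactant end of the path, with both partners exactly as drawn: `C/[N+:1]([CH2-:9])=[CH:8]/[C:3](C)=O.C/[CH:5]=[CH:2]/OC(F)(F)F>>C[N:1]1[CH2:9][C@H:5](C)[C@@H:2](OC(F)(F)F)[C@@H:8]1[C:3](C)=O`. The step drawn here, read from left to right, is a 1,3-dipolar cycloaddition of an azomethine ylide to an alkene.

Take the left side atom by atom. In `[CH2-:9]/[N+:1](C)=[CH:8]\[C:3](C)=O` the nitrogen N1 carries a methyl group, a methylene end C9 and a double bond to C8. N1 has the formal positive charge and C9 the formal negative one. C8 carries one hydrogen and an acetyl group, joined through its carbonyl carbon C3. In `C/[CH:5]=[CH:2]/OC(F)(F)F` the double bond runs between C2 and C5. C5 carries a methyl group, and C2 carries a trifluoromethoxy group, joined through oxygen.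

Now the right side. Two bonds form, C8-C2 and C9-C5, and C2-C5 and N1-C8 each drop to a single bond. C8 pairs with C2, the carbon bearing the oxygen, and C9 pairs with C5, the carbon bearing the methyl group. The product is a five-membered ring holding one nitrogen, and it carries no formal charges. Its ring runs through N1, C9, C5, C2 and C8. N1 ends up as a neutral ring nitrogen with three carbon neighbours: C8, C9 and its methyl carbon. The acetyl group, the trifluoromethoxy group and the methyl group sit on three neighbouring ring carbons. The transition state on this path is exo, with the acetyl carbonyl group s-cis to the reacting N1-C8 double bond.

That much comes from the pencil. For where the atoms stand along the way, and what the step costs, I turn to the calculation. Here the level is B3LYP-D3(BJ)/def2-SVP in the gas phase, the energies are given in electronic energy and a barrier is counted from the complex of the two partners, unless something else is named. Throughout, by bond order is meant the Wiberg bond order in the IAO basis.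

Keep an eye on C8-C2 and C9-C5: at 2% of the stretch of the path in which the bonds change, the electronic energy at B3LYP-D3(BJ)/def2-SVP in the gas phase is 4.0 kcal/mol above the complex of the two partners, with C8-C2 at 2.81 Å (bond order 0.05), C9-C5 at 2.70 Å (0.07).

Where does the transition state lie? The transition state comes at 37% of the stretch of the path in which the bonds change.

How high does the climb go? The calculation gives a barrier of 10.3 kcal/mol in electronic energy above the complex of the two partners at B3LYP-D3(BJ)/def2-SVP in the gas phase, next to a barrier of 12.7 kcal/mol in electronic energy above the complex of the two partners at ωB97M-V/def2-TZVP//B3LYP-D3(BJ)/def2-SVP in the gas phase.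

Is that transition state early or late? Early or late is judged here by the bond orders: on average the two forming bonds have come 31% of their way at the transition state (early under 40%, late over 60%), which makes it early; the place on the way, in per cent of the stretch, is a second measure. The path runs in one stage.

Back to C8-C2 and C9-C5: at 98% of the stretch of the path in which the bonds change, the electronic energy at B3LYP-D3(BJ)/def2-SVP in the gas phase is 30.0 kcal/mol below the complex of the two partners, with C8-C2 at 1.71 Å (bond order 0.87), C9-C5 at 1.58 Å (0.96).

The point at 98% of that stretch is not the path's end: its energy stands 10.1 kcal/mol above the minimum at the product end of the path. The whole step carries a -40.1 kcal/mol reaction energy in electronic energy between the minima at the two ends of the path at B3LYP-D3(BJ)/def2-SVP in the gas phase. Endo and exo go by the alkene's methyl group here, and not by its ether group. With the geometries unchanged, a better level, ωB97M-V/def2-TZVP, gives this step a reaction energy of -48.9 kcal/mol.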